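Which ring of atoms holds the bond changes in this step? It can be read from the labelled drawing: `COC(=O)[C:1](C#N)=[N+:6]=[N-:3].C/[N:7]=[CH:5]/CC(F)F>>COC(=O)[C@:1]1(C#N)[N:6]=[N:3][N:7](C)[C@@H:5]1CC(F)F`.

The step drawn here, read from left to right, is a 1,3-dipolar cycloaddition of a diazo compound to an imine.

What does each molecule bring to that ring? The diazo compound `COC(=O)[C:1](C#N)=[N+:6]=[N-:3]` brings the chain C1, N6, N3, drawn with a positive formal charge on N6 and a negative formal charge on N3. The imine `C/[N:7]=[CH:5]/CC(F)F` brings C5 and N7, joined by a double bond.

What sits at these atoms? C1 carries a methyl ester group and a cyano group. C5 carries one hydrogen and a difluoroethyl chain, with both fluorines on the terminal carbon of that chain. N7 carries a methyl group, drawn trans to the chain across the double bond.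

Which bonds are new on the product side, and which are gone? C1-C5 forms, and N3-N7 forms. No link between two atoms is gone in the drawing, but two drawn double bonds change: C1-N6 drops to a single bond, and C5-N7 drops to a single bond.

What stands on the product side? The product `COC(=O)[C@:1]1(C#N)[N:6]=[N:3][N:7](C)[C@@H:5]1CC(F)F` is a single molecule built on a five-membered ring, in the sequence C1, N6, N3, N7, C5, closed by C1-C5. It is drawn with no formal charges. C1 and C5 are now stereocentres, each with its configuration drawn.

Both reaction energies are differences between the separate, relaxed molecules of the two sides, product side less reactant side; throughout this class two molecules become one; geometries, harmonic frequencies and energies are all computed at B3LYP-D3(BJ)/def2-SVP in the gas phase; free energies are for ideal gases at 298.15 K, each species at 1 atm. The correction of this step is +18.5 kcal/mol: its reaction energy is -16.1 kcal/mol in electronic energy and 2.4 kcal/mol in free energy. Two molecules end as one, so free motion has turned into vibration: the entropy term alone comes to +15.7 kcal/mol; the rest of the correction, +2.8 kcal/mol, is zero-point energy and thermal enthalpy. Across all classes, over 22,021 computed steps in which two molecules become one (none larger than 28 non-hydrogen atoms), the middle one of the corrections is +18.1 kcal/mol; four in five stay between +16.1 kcal/mol and +19.7 kcal/mol; for a step whose class is not counted, that gives: electronic reaction energy plus 18.1 kcal/mol, margin 2.0 kcal/mol. That count is mostly of cycloadditions, though, and a whole class of any kind can lie outside its margin, often at about 15 kcal/mol. For the 68 steps counted in this class alone the correction has a median of +18.6 kcal/mol and spans +17.5 kcal/mol to +19.5 kcal/mol in four cases of five; the step told here stands inside that range. With the class known, add 18.6 kcal/mol to a further step's electronic reaction energy to get the one in free energy, with a margin of 1.1 kcal/mol, as far as that range reaches from the median; what the margin covers is the correction's spread, not the error of a reaction energy. For this step the count of molecules alone leads to 2.0 kcal/mol, the calculation to 2.4 kcal/mol: a gap of 0.4 kcal/mol, inside the count's margin of 2.0 kcal/mol. The class's rule, worked likewise: -16.1 kcal/mol plus 18.6 kcal/mol gives 2.5 kcal/mol, 0.1 kcal/mol from the computed 2.4 kcal/mol, inside the class's margin of 1.1 kcal/mol; the nearer estimate is the class's.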